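`C/[C:5](=[N:4]\O)[C:2](O)(O)[OH:7]`

Let us draw the ring in which the bonds change: at the saddle point the reacting atoms C2, N4, C5 and O7 close a ring of four atoms. We start from `C/[C:5](=[N:4]\O)[C:2](O)(O)[OH:7]`. C5 carries a methyl group and is doubly bonded to N4, which bears a hydroxyl group. Next to C5 stands C2, with three hydroxyl groups on it, and O7 is the oxygen of one of them.

Now we read off what has to happen to reach `C[C:5]1([OH:7])[N:4](O)[C:2]1(O)O`. C2-N4 forms, so C2, N4 and C5 close a ring of three atoms in the drawn product. The hydroxyl group moves from one carbon to its neighbour: C2-O7 breaks and C5-O7 forms. C5-N4 drops to a single bond. In the end C2 keeps two hydroxyl groups and C5 holds the methyl group and the migrated hydroxyl group.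

So much for the drawing. What we want to know next is a matter of energy. How high is the saddle point above the reactant minimum? And how does that figure look when we change the level while keeping the structures? Before we write any energy on the board, we fix our convention: the level is B3LYP-D3(BJ)/def2-SVP in the gas phase and the energies are given in electronic energy, unless something else is named; a barrier is counted from the minimum at the reactant end of the path.

With the convention fixed, we put the barriers side by side, the geometry's own level at the head of the row: keeping the structures of the saddle point and of the minima on both sides as B3LYP-D3(BJ)/def2-SVP gave them, the barrier in electronic energy above the minimum at the reactant end of the path in the gas phase is 65.6 kcal/mol at B3LYP-D3(BJ)/def2-SVP, 65.9 kcal/mol at B3LYP/def2-SVP and 71.1 kcal/mol at M06-2X/def2-TZVP.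

The reaction energies get their own corner of the board. The geometry's own level yields a reaction energy of 23.1 kcal/mol in electronic energy between the minima at the two ends of the path at B3LYP-D3(BJ)/def2-SVP in the gas phase. Next to it we write a reaction energy of 23.2 kcal/mol in electronic energy between the minima at the two ends of the path at B3LYP/def2-SVP//B3LYP-D3(BJ)/def2-SVP in the gas phase. The third entry is a reaction energy of 22.1 kcal/mol in electronic energy between the minima at the two ends of the path at M06-2X/def2-TZVP//B3LYP-D3(BJ)/def2-SVP in the gas phase.

Now we return to the barrier and note the shifts against the geometry's own level, in the same order. For this saddle point, going from B3LYP-D3(BJ)/def2-SVP to B3LYP/def2-SVP//B3LYP-D3(BJ)/def2-SVP, in electronic energy in the gas phase, moves the barrier, counted from the minimum at the reactant end of the path, by 0.3 kcal/mol, which counts as about the same. For the remaining level, going from B3LYP-D3(BJ)/def2-SVP to M06-2X/def2-TZVP//B3LYP-D3(BJ)/def2-SVP, in electronic energy in the gas phase, raises the barrier, counted from the minimum at the reactant end of the path, by 5.6 kcal/mol.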